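Look at the two structures with me, with no number yet in hand. The forecaster thought at once of a ring closure in a single step, in which a four-carbon unit would meet one double bond. Who is who? In the calculation's naming, partner A is `[CH2:4]=[CH:6]/[CH:2]=[CH:7]/F`, which bears C2, C4, C6 and C7, and partner B is `CO[C:1]1=[CH:3]CCC1=O`, which bears C1 and C3. Read the drawn structures and you see what has to happen. C4-C3 forms and C7-C1 forms. C6-C2 rises to a double bond. C4-C6 drops to a single bond, C2-C7 drops to a single bond, and C3-C1 drops to a single bond. The reacting atoms make a ring of six atoms at the saddle point, and the arrangement is exo.

How did the forecaster get from there to lengths? The forecaster reasoned that the carbonyl group would pull density from C3 and make it the electrophilic end of its double bond. It reasoned that the methoxy group on C1 would push density back. The forecaster argued that fluorine on C7 would give weakly through its lone pairs, so that C4 should be the nucleophilic end of the four-carbon unit. The forecaster concluded that C4-C3 should be the shorter of the two new bonds at the saddle point. It thought that C7-C1 would stay stretched, since it should join two substituted carbons and build a quaternary centre.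

And the barrier? The forecaster judged that the help from the carbonyl group would be partly cancelled by the methoxy group, by fluorine and by the cost of the quaternary centre. It expected a value somewhat below that of a plain diene with a simple alkene. As to the place of the saddle point on the path, the forecaster inferred from its own bond lengths and from a ring closure that should release energy that the transition state would lie midway.

Now turn to the optimised saddle point, beginning with geometry. The bond between the unsubstituted end of partner A and the ring carbon of partner B comes out with C4-C3 measuring 1.99 Å at the transition state. For this bond, the forecast of 2.15 Å for C4-C3 came out 0.16 Å too long. What about the other new bond, the one at the fluorine-bearing carbon? The optimised structure has C7-C1 measuring 2.71 Å. The forecast of 2.50 Å for C7-C1 came out 0.21 Å too short. For scale, follow the path to its end and you find C4-C3 measuring 1.53 Å at the product end of the path and C7-C1 measuring 1.55 Å.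

How high is the climb? A convention comes before any energy: energies are given in electronic energy at ωB97M-V/def2-TZVP//B3LYP-D3(BJ)/def2-SVP in the gas phase, unless something else is named, and a barrier is counted from the separated molecules. The result depends on the method you ask: on the geometries optimised at B3LYP-D3(BJ)/def2-SVP, the saddle point's and those of the minima on both sides, the barrier in electronic energy above the separated molecules in the gas phase comes to 12.8 kcal/mol at B3LYP-D3(BJ)/def2-SVP, 16.1 kcal/mol at PBE0-D3(BJ)/def2-TZVP, 17.3 kcal/mol at ωB97X-D/def2-SVP, 22.4 kcal/mol at ωB97X-D/def2-TZVP and 21.9 kcal/mol at ωB97M-V/def2-TZVP. On the other side of the saddle point the calculation gives a reaction energy in electronic energy between the separate, relaxed molecules of the two sides at ωB97M-V/def2-TZVP//B3LYP-D3(BJ)/def2-SVP in the gas phase that comes to -38.4 kcal/mol. The value to set beside the estimate is a barrier of 21.9 kcal/mol in electronic energy above the separated molecules at ωB97M-V/def2-TZVP//B3LYP-D3(BJ)/def2-SVP in the gas phase. On the height of the climb, the blind forecast of 22.0 kcal/mol for the barrier in electronic energy above the separated molecules at ωB97M-V/def2-TZVP//B3LYP-D3(BJ)/def2-SVP in the gas phase came out 0.1 kcal/mol too high, which counts as a hit.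

One question remains: how far have the two new bonds come when the top is reached? You need to know what is being counted, and the charges are IAO charges and the bond orders are of Wiberg's kind, in the IAO basis, at B3LYP-D3(BJ)/def2-SVP. In those terms, C4-C3 has covered 51% of the way to its product bond order at the transition state, while C7-C1 has covered 16% of the way to its product bond order. Across both, the two forming bonds have made 34% of their change in bond order on average. Regarding the place of the saddle point along the path, the blind forecast that the transition state would be central does not hold: the transition state is early.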